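`C[c:6]1[n:9][n:1][cH:8][n:4][n:5]1.C[C:2](C)=[CH2:3]>>C[C@:6]12[N:9]=[N:1][C@H:8]([N:4]=[N:5]1)[CH2:3][C:2]2(C)C`

`C[c:6]1[n:9][n:1][cH:8][n:4][n:5]1.COC[C:2](C)=[CH2:3]>>COC[C@@:2]1(C)[C@:6]2(C)[N:9]=[N:1][C@@H:8]([N:4]=[N:5]2)[CH2:3]1`

Taken from left to right as drawn, each of the two reactions is a Diels-Alder reaction of an azine with an alkene or allene.

One group separates the two reactions: of the two methyl groups on C2 in the methyl member, one is replaced by a methoxymethyl group in the methoxymethyl member. On the left-hand side of each reaction stand two molecules: a six-membered ring of four nitrogens and two carbons, and an alkene. In the ring, C6 carries a methyl group and C8 a hydrogen. C2 and C3 are the doubly bonded carbons of the alkene, and C3 is a methylene end. On the right-hand side stands one bicyclic molecule. It has two bonds that the left-hand side lacks: C6-C2 and C8-C3. No bond is gone outright. C2-C3 drops to a single bond. C6-N5, C6-N9, N4-C8 and N1-C8 each drop to a single bond. N5-N4 and N9-N1 each rise to a double bond. C6 and C8 are now bridgeheads, joined through N9-N1, through N5-N4 and through C2-C3. The changed group stands on C2 on both sides, directly on an atom whose bonds change. On the right-hand side that puts it next to C6. Its methylene carbon is bonded to C2, and its oxygen is one atom out from there.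

Neither the kind of energy nor the level changes: each number is an electronic reaction energy at B3LYP-D3(BJ)/def2-SVP; a difference of 1.0 kcal/mol or less is too close to call; above that, the lower reaction energy is the more negative or less positive one; structures are not part of the comparison: reactants and products are the gas-phase ones in both media; one definition serves both members: right-hand side less left-hand side, taken between the separate, relaxed molecules of the two sides.

The methyl member's reaction energy in the gas phase amounts to -19.8 kcal/mol, the methoxymethyl member's to -21.3 kcal/mol: the methoxymethyl member is lower in reaction energy by 1.5 kcal/mol.

The reaction energies in a conductor-like polarizable continuum model of acetonitrile are -19.3 kcal/mol (the methyl member) and -20.0 kcal/mol (the methoxymethyl member); the two differ by 0.7 kcal/mol: too close to call.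

Run the methoxymethyl member's reaction forwards and the methyl member's backwards, on paper: the energy of that exchange is the methoxymethyl member's reaction energy less the methyl member's.

The methyl member's reaction energy shifts by +0.5 kcal/mol between the gas phase and the conductor-like model of acetonitrile; the methoxymethyl member's shifts by +1.3 kcal/mol; the difference reads -1.5 kcal/mol in the gas phase and -0.7 kcal/mol in the conductor-like model of acetonitrile and so changes by 0.8 kcal/mol.

In this class, where 319 pairs of 277 reactions are counted, by size, reaction energies shift by 1.5 kcal/mol in the median and differences change by 0.7 kcal/mol; eight in ten differences change by no more than 1.3 kcal/mol; a lower member is named in the gas phase in 233 pairs; in the conductor-like model of acetonitrile that member stays lower in 207, gives way in none, and the call is too close in 26; the pairs counted for the class include this pair.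

In the case of one more pair from this class, the difference in the conductor-like model of acetonitrile can be put equal to the one in the gas phase, a rule that is off by 1.3 kcal/mol or less eight times out of ten; the ranking is kept in 207 of 233 ranked pairs; single reaction energies are shifted at least twice as much, 1.5 kcal/mol against 0.7 kcal/mol in the median; the accuracy of the continuum model is not what these counts test.

This pair: a change of 0.8 kcal/mol in the difference, within the 1.3 kcal/mol that covers eight pairs in ten; and a ranking is possible in the gas phase (the methoxymethyl member lower) but not in the conductor-like model of acetonitrile.

How often such an estimate holds was counted on some computed cases of the class; for further cases it may hold less often.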